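`CO[C:5]1=[C:3](C)[C@@:9]2(F)[C:10](=O)[O:8][C@@H:1]1[CH:6]=[CH:2]2`

The question is what exchanging the group on C9 does to the loss of carbon dioxide from this bridged lactone and to its transition state. In the fluoro member, `CO[C:5]1=[C:3](C)[C@@:9]2(F)[C:10](=O)[O:8][C@@H:1]1[CH:6]=[CH:2]2`, C9 carries fluorine and is bonded to the carbonyl carbon C10, to C2 and to C3; C3 carries a methyl group, C5 a methoxy group, and C1 bears the ring oxygen O8. The methoxy member, `CO[C@@:9]12[CH:2]=[CH:6][C@@H:1]([O:8][C:10]1=O)[C:5](OC)=[C:3]2C`, has a methoxy group on C9 in place of fluorine. For the fluoro member the step is drawn as `CO[C:5]1=[C:3](C)[C@@:9]2(F)[C:10](=O)[O:8][C@@H:1]1[CH:6]=[CH:2]2>>O=[C:10]=[O:8].CO[c:5]1[cH:1][cH:6][cH:2][c:9](F)[c:3]1C`. C9-C10 and C1-O8 break in the same step, carbon dioxide leaves, and the six remaining ring carbons form a benzene ring. The group that varies sits directly on an atom that loses a bond.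

From the structures the forecaster reasoned that the breaking of C9-C10 would leave C9 with some electron deficiency. It reasoned that the lone pair on the methoxy oxygen would flow into the developing p-orbital at C9. The forecaster expected fluorine to withdraw strongly from that carbon and to donate only weakly. It also argued that a carbon-fluorine bond would be more comfortable on a saturated carbon than on an aromatic one, which would push the fluoro barrier up. The forecaster concluded that the methoxy member should have the lower barrier, and it guessed a definite gap between the two.

What follows is electronic energy at ωB97M-V/def2-TZVP on geometries from B3LYP-D3(BJ)/def2-SVP in the gas phase wherever nothing else is named, with each barrier counted from the minimum at the reactant end of the path. On the order of the two barriers, the blind forecast that the methoxy member would have the lower barrier holds: the barrier in electronic energy above the minimum at the reactant end of the path at ωB97M-V/def2-TZVP//B3LYP-D3(BJ)/def2-SVP in the gas phase for the fluoro member, 18.7 kcal/mol, is higher than that for the methoxy member, 17.2 kcal/mol. For the gap, the barrier in electronic energy above the minimum at the reactant end of the path at ωB97M-V/def2-TZVP//B3LYP-D3(BJ)/def2-SVP in the gas phase of the methoxy member lies 1.5 kcal/mol below that of the fluoro member. The blind forecast of 2.5 kcal/mol for the gap by which the methoxy member would lie below the other, both barriers taken in electronic energy above the minimum at the reactant end of the path at ωB97M-V/def2-TZVP//B3LYP-D3(BJ)/def2-SVP in the gas phase, came out 1.0 kcal/mol too large, which counts as a hit.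

Now the transition states, taken bond by bond. By bond order is meant the Wiberg bond order in the IAO basis, at B3LYP-D3(BJ)/def2-SVP. The bond to ask about at the changed carbon is C9-C10, and beside it stands C1-O8 in the lactone bridge. The two members are about the same in the C9-C10 distance, the share of its change in bond order that C9-C10 has made and the share of its change in bond order that C1-O8 has made, all at the transition state. The optimised saddle points show lengths of 1.74 Å for C9-C10 and 1.89 Å for C1-O8 at the transition state of the fluoro member and lengths of 1.76 Å for C9-C10 and 1.86 Å for C1-O8 at the transition state of the methoxy member. Within each structure, at the transition state of the fluoro member, C9-C10 is less advanced than C1-O8, while at the transition state of the methoxy member, C1-O8 is further along than C9-C10. The transition state is early in both members. Where the step ends, the reaction energy in electronic energy between the minima at the two ends of the path at ωB97M-V/def2-TZVP//B3LYP-D3(BJ)/def2-SVP in the gas phase for the fluoro member, -53.4 kcal/mol, is higher than that for the methoxy member, -54.8 kcal/mol.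

One further pair of barriers remains. Next comes a 13.7 kcal/mol barrier in electronic energy above the minimum at the reactant end of the path at B3LYP-D3(BJ)/def2-SVP in the gas phase for the fluoro member. Beside it stands a 12.3 kcal/mol barrier in electronic energy above the minimum at the reactant end of the path at B3LYP-D3(BJ)/def2-SVP in the gas phase for the methoxy member.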